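The bonds that have to be made and broken can be read off the labelled reaction `CC(C)O[CH2:3][CH2:9][O:1][C:5](C)=[O:8]>>C[C:5]([OH:8])=[O:1].CC(C)O[CH:3]=[CH2:9]`. The step drawn here, read from left to right, is an ester pyrolysis (syn elimination of an acid from a carboxylic or carbonic ester). One bond forms, H3-O8, and two break, H3-C3 and C9-O1.

The left side is one molecule, an acetate ester with an ether oxygen in its alcohol part, an open chain with no ring in it. Going along that chain from the ether end, an isopropyl group sits on an oxygen, and that oxygen sits on C3. C3 is joined to C9, and C9 carries the ester oxygen O1. O1 is joined to the carbonyl carbon C5, and C5 bears a methyl group and the carbonyl oxygen O8. C3 carries two hydrogens, one of them H3, the hydrogen that has to move. C9 carries two hydrogens of its own, and neither is touched. H3 leaves the carbon that bears the ether oxygen and goes to the carbonyl oxygen of the same molecule, while O1 parts from C9. At the saddle point the reacting atoms form a ring of six atoms: H3, C3, C9, O1, C5 and O8.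

The right side has two molecules. One is acetic acid: C5 keeps its methyl group, O1-C5 rises to a double bond, C5-O8 drops to a single bond, and O8 bears the former H3. The other is isopropyl vinyl ether: C3-C9 rises to a double bond, C3 bears the ether oxygen and one hydrogen, and C9 is a methylene end.

Both barriers are electronic energies in the gas phase, counted from the reactant at its lowest located minimum, on geometries from B3LYP-D3(BJ)/def2-SVP. From M06-2X/def2-TZVP to ωB97M-V/def2-TZVP this step's barrier goes from 57.8 kcal/mol to 54.9 kcal/mol: by -2.9 kcal/mol. Its class, 202 steps computed alike, has a median of -2.5 kcal/mol for that change, with eight of ten from -2.8 kcal/mol to -1.6 kcal/mol: this step lies under the lower end of that span. Add the class's median to a barrier at M06-2X/def2-TZVP: in eight of ten or more of these steps the sum lay within 0.9 kcal/mol of the barrier at ωB97M-V/def2-TZVP; on a next step of the class allow for as much. For this step the sum is 55.3 kcal/mol and the barrier at ωB97M-V/def2-TZVP 54.9 kcal/mol: 0.4 kcal/mol apart, within the allowance; the allowance is the longer of the span's two sides, so a step beyond the span's nearer end can still lie within the allowance; with nothing added the two barriers lie 2.9 kcal/mol apart; this step is one of the 202 steps counted.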